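Student: When people quote the barrier of a reaction, which number do they mean?

Tutor: Begin at the two ends of the chain, in the step as drawn: `FC(F)/[CH:1]=[CH:11]/[CH:4]=[CH:6]\[CH:7]=[CH:5]/[CH:8]=[CH2:2]>>FC(F)[C@@H:1]1[CH2:2]\[CH:8]=[CH:5]/[CH:7]=[CH:6]\[CH:4]=[CH:11]/1`. C1 carries the difluoromethyl group and has C11 as its neighbour in the chain. C2 is a methylene end with C8 as its neighbour. The new bond joins these two ends: C2-C1 forms. The product, `FC(F)[C@H:1]1\[CH:11]=[CH:4]/[CH:6]=[CH:7]\[CH:5]=[CH:8]/[CH2:2]1`, has a ring of eight carbon atoms. Along the chain the drawing moves the double bonds: C8-C5 rises to a double bond, C7-C6 rises to a double bond and C4-C11 rises to a double bond, while C2-C8, C5-C7, C6-C4 and C11-C1 each drop to a single bond.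

The step drawn here, read from left to right, is an 8 pi electrocyclic ring closure of an octatetraene. The barrier is counted from the lowest conformer of the tetraene; the reactant end of the computed path is a coiled form of the chain that lies above that conformer, so a height counted from that end is smaller and is not the barrier of the reaction.

Now to your question. This saddle point carries several numbers, all correct. How high is the barrier of this step? What becomes of that height as one kind of energy gives way to the next? From where is the height counted?

One convention comes in here: unless something else is named, barriers are counted from the reactant at its lowest located minimum and given in electronic energy, in the gas phase, at ωB97M-V/def2-TZVP//B3LYP-D3(BJ)/def2-SVP. On that convention the calculation arrives at a barrier that comes to 16.0 kcal/mol in electronic energy above the reactant at its lowest located minimum at ωB97M-V/def2-TZVP//B3LYP-D3(BJ)/def2-SVP in the gas phase. The other kinds of energy stand beside this bare electronic value. Zero-point energy brings a barrier that comes to 16.5 kcal/mol in electronic energy with zero-point energy above the reactant at its lowest located minimum at ωB97M-V/def2-TZVP//B3LYP-D3(BJ)/def2-SVP in the gas phase. For enthalpy the figure is a barrier that comes to 15.5 kcal/mol in enthalpy above the reactant at its lowest located minimum at ωB97M-V/def2-TZVP//B3LYP-D3(BJ)/def2-SVP in the gas phase.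

Free energy comes next, and at B3LYP-D3(BJ)/def2-SVP in the gas phase, free energy (harmonic, 1 atm) in place of electronic energy raises the barrier, counted from the reactant at its lowest located minimum, by 2.6 kcal/mol. With the full level of the convention, the computed value is a barrier that comes to 18.6 kcal/mol in free energy (harmonic, 1 atm) above the reactant at its lowest located minimum at ωB97M-V/def2-TZVP//B3LYP-D3(BJ)/def2-SVP in the gas phase. The other standard state gives a barrier that comes to 18.6 kcal/mol in free energy (harmonic, 1 M) above the reactant at its lowest located minimum at ωB97M-V/def2-TZVP//B3LYP-D3(BJ)/def2-SVP in the gas phase.

The treatment of low modes after Grimme places each vibration's entropy between that of a harmonic oscillator and that of a free rotor, the softer the vibration the closer to the rotor, while zero-point energy and enthalpy stay harmonic. Treated that way, the free energy gives a barrier that comes to 18.0 kcal/mol in free energy (low modes after Grimme, 1 atm) above the reactant at its lowest located minimum at ωB97M-V/def2-TZVP//B3LYP-D3(BJ)/def2-SVP in the gas phase. At the other standard state the same treatment gives a barrier that comes to 18.0 kcal/mol in free energy (low modes after Grimme, 1 M) above the reactant at its lowest located minimum at ωB97M-V/def2-TZVP//B3LYP-D3(BJ)/def2-SVP in the gas phase.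

That leaves the starting point. Each figure so far begins at the reactant at its lowest located minimum. The minimum at the reactant end of the path is a starting point of its own, and from there the calculation has a barrier that comes to 5.8 kcal/mol in electronic energy above the minimum at the reactant end of the path at ωB97M-V/def2-TZVP//B3LYP-D3(BJ)/def2-SVP in the gas phase.

And where does the step lead? The step has a -21.9 kcal/mol reaction energy in electronic energy between the minima at the two ends of the path at B3LYP-D3(BJ)/def2-SVP in the gas phase. The path shows a -25.4 kcal/mol reaction energy in electronic energy between the minima at the two ends of the path at ωB97M-V/def2-TZVP//B3LYP-D3(BJ)/def2-SVP in the gas phase.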